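What could the forecaster see, and what stayed hidden from it? It had the structures, the bonds that change, the level, the medium and the question asked, and it had no number of the calculation. The step as drawn is `O=C1CC[N+:1](=[CH2:5])[N-:8]1.C1COC(C[C:6]#[CH:2])O1>>O=C1CC[N:1]2[CH2:5][C:6](CC3OCCO3)=[CH:2][N:8]12`. As drawn, from left to right, this step is a 1,3-dipolar cycloaddition of an azomethine imine to an alkyne. Partner A is `[CH2:5]=[N+:1]1CCC(=O)[N-:8]1`, which bears N1, C5 and N8, and partner B is `[CH:2]#[C:6]CC1OCCO1`, which bears C2 and C6.

What can be read off these drawings? In partner A, N1 carries the formal positive charge and a double bond to C5, N8 carries the formal negative charge, and a carbonyl carbon is bonded to N8 in a five-membered ring. In partner B, C2 is the terminal alkyne carbon, and C6 bears a methylene group leading to a ring with two oxygen atoms. Two bonds form, C5-C6 and N8-C2. C5-N1 drops to a single bond, and C6-C2 ends as a double bond.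

How high is the barrier, and what does the transition state look like? Nothing in the drawings settles either question, so only reasoning was available. The forecaster reasoned that an alkyl tether alone would leave partner B with no strong push or pull. The forecaster argued that the carbonyl group would withdraw density from N8 and lower the reactivity of partner A. It expected the linear alkyne to have to bend as well. The forecaster judged that these costs would push the barrier up. The forecaster expected N8-C2 to be somewhat longer than C5-C6 at the transition state because it pictured mild polarisation in partner A and almost none in partner B. It concluded that the transition state would be central, with the alkyne only partly bent.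

Is there an intermediate to reckon with along the way? The path has a single stage. The energies need a convention next: what follows is electronic energy at ωB97M-V/def2-TZVP on geometries from B3LYP-D3(BJ)/def2-SVP in the gas phase, with each barrier counted from the separated molecules, wherever nothing else is named. Which pairing of frontier orbitals has the narrower gap? The gap from the HOMO of partner B to the LUMO of partner A at B3LYP-D3(BJ)/def2-SVP, 5.3 eV, is smaller than the gap from the HOMO of partner A to the LUMO of partner B at B3LYP-D3(BJ)/def2-SVP, 7.3 eV. What does it cost to bend each partner into its transition-state shape? The electronic distortion energy of partner B at B3LYP-D3(BJ)/def2-SVP in the gas phase, 11.3 kcal/mol, is smaller than that of partner A, 12.5 kcal/mol. What do the two distorted partners offer in return? Between them stands an electronic interaction energy of -19.8 kcal/mol between the two distorted partners at the transition state at B3LYP-D3(BJ)/def2-SVP in the gas phase. The 12.5 kcal/mol of electronic energy to distort partner A, the 11.3 kcal/mol of electronic energy to distort partner B and the electronic interaction energy of -19.8 kcal/mol between them add up to the barrier of 4.0 kcal/mol in electronic energy above the separated molecules at B3LYP-D3(BJ)/def2-SVP in the gas phase. The same climb comes to a barrier of 8.9 kcal/mol above the separated molecules, in electronic energy at ωB97M-V/def2-TZVP//B3LYP-D3(BJ)/def2-SVP in the gas phase. The blind forecast of 19.5 kcal/mol for the barrier in electronic energy above the separated molecules at ωB97M-V/def2-TZVP//B3LYP-D3(BJ)/def2-SVP in the gas phase was 10.6 kcal/mol too high. The step as a whole comes with a -59.9 kcal/mol reaction energy between the separate, relaxed molecules of the two sides, in electronic energy at ωB97M-V/def2-TZVP//B3LYP-D3(BJ)/def2-SVP in the gas phase.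

Now the geometry, one bond at a time. The path closes on a C5-C6 distance of 1.52 Å at the product end of the path, and the optimised structure has a C5-C6 distance of 2.18 Å at the transition state. The forecast of 2.20 Å for C5-C6 was 0.02 Å too long, which counts as a hit. The second new bond ends the path with an N8-C2 distance of 1.39 Å at the product end of the path, and the saddle structure has an N8-C2 distance of 2.23 Å at the transition state. The forecast of 2.32 Å for N8-C2 was 0.09 Å too long, which counts as a hit.

Distances alone leave open how much bonding exists at that point, and a yardstick is needed: bond orders are Wiberg bond orders in the IAO basis and charges are IAO charges, at B3LYP-D3(BJ)/def2-SVP. What do the new bonds have, and what do the old ones keep? The calculation assigns a bond order of 0.34 for C5-C6 at the transition state and a bond order of 0.28 for N8-C2. The old bonds stand at a bond order of 1.40 for C5-N1 and a bond order of 2.50 for C6-C2. How far is that along the whole change? C5-C6 stands at 34% of its change in bond order, and N8-C2 stands at 25% of its change in bond order. On average the two forming bonds stand at 29% of their change in bond order. The blind forecast that the transition state would be central does not hold: this is an early transition state.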